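`C/[C:4](=[CH:6]/[C:1](c1ncco1)=[O:5])[O:7][SiH3:2]`

Let us begin with what stays the same in both reactions. A silyl group, Si2, travels from one oxygen to the other along the chain O7, C4, C6, C1, O5, and a methyl group stays on C4 throughout. Here is the oxazol-2-yl reaction as drawn: `C/[C:4](=[CH:6]/[C:1](c1ncco1)=[O:5])[O:7][SiH3:2]>>C[C:4](/[CH:6]=[C:1](/c1ncco1)[O:5][SiH3:2])=[O:7]`. O5-Si2 forms and O7-Si2 breaks. In the drawn structures O5-C1 drops to a single bond, C4-O7 rises to a double bond, C6-C4 drops to a single bond and C1-C6 rises to a double bond.

One thing differs, and that is the group on C1. Beside `C/[C:4](=[CH:6]/[C:1](=[O:5])c1ncco1)[O:7][SiH3:2]` we put `C/[C:4](=[CH:6]/[C:1](=[O:5])c1ccc(F)cc1)[O:7][SiH3:2]`, which carries a 4-fluorophenyl group where the other has its oxazol-2-yl ring. The varied group sits on C1, one bond away from O5, where the new bond forms, and three bonds away from O7, where the old one breaks.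

So what do we want to know? What does this swap do to the barrier? And what do we find at the reacting atoms once we reach each transition state?

Let us fix the energies: barriers are counted from the minimum at the reactant end of the path; unless something else is named they are given in electronic energy, in the gas phase, at ωB97M-V/def2-TZVP//B3LYP-D3(BJ)/def2-SVP. Setting the two members side by side, from the 4-fluorophenyl member to the oxazol-2-yl member the barrier in electronic energy above the minimum at the reactant end of the path at ωB97M-V/def2-TZVP//B3LYP-D3(BJ)/def2-SVP in the gas phase goes up by 2.2 kcal/mol, from 3.6 kcal/mol to 5.8 kcal/mol.

Now to the saddle points, and for these we need one convention: the bond orders are of Wiberg's kind, in the IAO basis and the charges are IAO charges, at B3LYP-D3(BJ)/def2-SVP. As for where each one lies on the path, the transition state is central in both members.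

The bond to look at now is O5-Si2, whose oxygen is joined directly to C1. What charge does that oxygen carry while Si2 is in transit? The two saddle points have O5 with a charge of -0.48 e at the transition state of the 4-fluorophenyl member and O5 with a charge of -0.46 e at the transition state of the oxazol-2-yl member.

Then O7-Si2, at the other end of the chain: how far has it gone, how far has O5-Si2 come, and what charges sit on O7 and Si2? At these saddle points, the two members are about the same in the share of its change in bond order that O5-Si2 has made, the share of its change in bond order that O7-Si2 has made, the charge on O7 and the charge on Si2, all at the transition state.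

Where does the step end? The reaction energy in electronic energy between the minima at the two ends of the path at ωB97M-V/def2-TZVP//B3LYP-D3(BJ)/def2-SVP in the gas phase for the 4-fluorophenyl member, 0.6 kcal/mol, and that for the oxazol-2-yl member, 0.6 kcal/mol, are about the same.

We close with another pair of barriers. One of them is a 4.0 kcal/mol barrier in electronic energy above the minimum at the reactant end of the path at B3LYP-D3(BJ)/def2-SVP in the gas phase for the 4-fluorophenyl member. The other is a 5.5 kcal/mol barrier in electronic energy above the minimum at the reactant end of the path at B3LYP-D3(BJ)/def2-SVP in the gas phase for the oxazol-2-yl member.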